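The bonds at stake in `CCC[C@H:8]([CH3:1])[O:9][C:2](SC)=[S:6]>>CCC[CH:8]=[CH2:1].CS[C:2](=[O:9])[SH:6]` are these: H1-S6 forms, H1-C1 breaks and C8-O9 breaks. As drawn, from left to right, this step is a Chugaev elimination.

The reactant, `CCC[C@H:8]([CH3:1])[O:9][C:2](=[S:6])SC`, is a xanthate ester of a secondary alcohol with five carbons. C8 is its stereocentre: it carries one hydrogen, a propyl group, the methyl carbon C1 and the oxygen O9. O9 joins C8 to C2, the thiocarbonyl carbon. C2 carries three neighbours: O9, the sulfur S6 by a double bond, and a second sulfur that bears a methyl group. C1 carries three hydrogens, and H1 is one of them. S6 has C2 as its one neighbour and bears no hydrogen in the reactant.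

Three further bonds change order as drawn. C1-C8 rises to a double bond. O9-C2 rises to a double bond. C2-S6 drops to a single bond. The propyl group, the hydrogen on C8, the second sulfur and its methyl group keep all their bonds. At the saddle point the reacting atoms form a ring of six atoms: S6, H1, C1, C8, O9 and C2.

One molecule gives two. The alkene `[CH2:1]=[CH:8]CCC` has its new double bond between C1 and C8 at the end of the chain, and C8 is no longer a stereocentre. The other product, `CS[C:2](=[O:9])[SH:6]`, has O9 as a carbonyl oxygen on C2, and S6 now bears the former H1 as a thiol.

In this class one molecule passes through the saddle point; level, geometries and harmonic frequencies: B3LYP-D3(BJ)/def2-SVP, gas phase; both barriers count from the reactant at its lowest located minimum. Vibrations keep half a quantum each even at absolute zero: the zero-point energy; its change on the way to the saddle point goes into the barrier. 37.1 kcal/mol in electronic energy, 33.2 kcal/mol with zero-point energy: a correction of -3.9 kcal/mol. Over 109 counted reactions of the class: a median of -4.5 kcal/mol, -5.2 kcal/mol to -3.6 kcal/mol for four in five. What to try on a further reaction of the class: take off 4.5 kcal/mol, allow a margin of 0.9 kcal/mol; at least four cases in five stayed inside that. 37.1 kcal/mol less 4.5 kcal/mol leaves 32.6 kcal/mol; computed: 33.2 kcal/mol; the gap, 0.6 kcal/mol, lies inside the margin.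

How often such an estimate holds was counted on some computed cases of the class; for further cases it may hold less often.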